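Let us stand at the board and begin with what sits where. In `CCCC[S:5]C` the sulfur S5 carries two carbon groups, a butyl chain on one side and a methyl group on the other, and it bears no hydrogen. In `C[CH2:8][Cl:9]` the carbon C8 is a methylene carbon with a methyl group on one side and the chlorine Cl9 on the other. Written as one line, the step we have in front of us is `CCCC[S:5]C.C[CH2:8][Cl:9]>>CCCC[S@+:5](C)[CH2:8]C.[Cl-:9]`. As drawn, from left to right, this step is a bimolecular alkylation of a sulfide by an alkyl halide to a sulfonium salt.

Now we read the drawing from left to right. S5-C8 forms and C8-Cl9 breaks. The butyl chain and the methyl group on S5 stay in place in the drawing, and the methyl group on C8 stays in place too. On the right, S5 holds three carbon groups and wears a positive formal charge, while Cl9 stands alone with a negative formal charge. Each side of the arrow has two species, and the formal charges on each side sum to zero.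

That leaves three things open on our board: where the transition state lies, how far the two changing bonds have moved there, and how high the barrier is. To walk along the path we need our conventions: barriers are counted from the complex of the two partners; unless something else is named they are given in electronic energy, in a conductor-like polarizable continuum model of acetonitrile, at B3LYP-D3(BJ)/ma-def2-SVP (with p functions on hydrogen); the geometries were optimised in that medium too. The bond orders are of Wiberg's kind, in the IAO basis and the charges are IAO charges. The path runs in one stage.

We keep our eyes on the three atoms S5, C8 and Cl9, and we look at S5-C8 and C8-Cl9 as the stretch opens. At 2% of the stretch of the path in which the bonds change the electronic energy at B3LYP-D3(BJ)/ma-def2-SVP (with p functions on hydrogen) in a conductor-like polarizable continuum model of acetonitrile is 5.5 kcal/mol above the complex of the two partners, with S5-C8 at 2.96 Å (bond order 0.04), C8-Cl9 at 1.95 Å (0.87).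

Where does the transition state lie? The transition state comes at 47% of the stretch of the path in which the bonds change.

How far have S5-C8 and C8-Cl9 changed at the transition state? The two forming and breaking bonds have made 48% of their change in bond order at the transition state, on average: by that measure (under 40% early, over 60% late) it is central; where it lies on the way, in per cent of the stretch, is another measure.

How high is the barrier? The calculation gives a 16.4 kcal/mol barrier in electronic energy above the complex of the two partners at B3LYP-D3(BJ)/ma-def2-SVP (with p functions on hydrogen) in a conductor-like polarizable continuum model of acetonitrile. Right beside it stands a 24.2 kcal/mol barrier in electronic energy above the complex of the two partners at ωB97M-V/def2-TZVP//B3LYP-D3(BJ)/ma-def2-SVP (with p functions on hydrogen) in a conductor-like polarizable continuum model of acetonitrile.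

We walk on along the path, and our marker goes back to S5-C8 and C8-Cl9 on the board. At 97% of the stretch of the path in which the bonds change the electronic energy at B3LYP-D3(BJ)/ma-def2-SVP (with p functions on hydrogen) in a conductor-like polarizable continuum model of acetonitrile is 2.1 kcal/mol above the complex of the two partners, with S5-C8 at 2.00 Å (bond order 0.87), C8-Cl9 at 2.90 Å (0.05). The point at 97% of that stretch is not the path's end: its energy stands 12.5 kcal/mol above the minimum at the product end of the path. For the step as a whole we have a -10.4 kcal/mol reaction energy in electronic energy between the minima at the two ends of the path at B3LYP-D3(BJ)/ma-def2-SVP (with p functions on hydrogen) in a conductor-like polarizable continuum model of acetonitrile.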